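The question: how high is the barrier of the step `C1C(N([c:2]2ccc[cH:1][cH:4]2)[C@@H](c2ccc(cc2)F)S1)=O.[CH3:9]>>C1(CS[C@H](c2ccc(cc2)F)N1[C:2]1C=CC=[CH:1][C@H:4]1[CH3:9])=O`, and how long is C4-C9 at its transition state? The forecaster could see the structures and the bonds that change, and it could see no computed number. What happens here is an addition of a small carbon radical to a carbon of a six-membered aromatic ring. As drawn, C2 carries the lactam nitrogen, C4 is the ring carbon beside C2, and C1 is the ring carbon on the other side of C4. In the product C4 bears C9 and a hydrogen, C4-C9 forms, and C2-C4 and C4-C1 each drop to a single bond.

The forecaster expected the ring to give up its aromatic stabilization. The forecaster reasoned that the new sigma bond would pay for this. The forecaster expected a real electronic barrier because the methyl radical would gain little polar help. The forecaster judged the nitrogen on C2 to be a weak donor. Spin density on C2 should lower the barrier a little. The twisted lactam beside C4 should offset this to a similar small degree. The forecaster concluded that the electronic part would stay close to that of plain benzene. The forecaster reasoned that joining two fragments would cost considerable translational and rotational entropy, and that this cost would come on top of the electronic part. The transition state should be early for a radical addition expected to release energy. The forecaster pictured a long forming bond and a methyl group only slightly pyramidalized.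

On the energies, the zero is the isolated molecules, with gas-phase free energy (low modes treated after Grimme, at 298 K and 1 atm). The coordinates and energies stem from a neural network potential named OrbMol v2. This step has an 18.0 kcal/mol barrier. The blind guess of 18.8 kcal/mol for the barrier ended up 0.8 kcal/mol too high. The step also carries a -5.2 kcal/mol reaction energy, between the separate, relaxed molecules of the two sides. The path was followed from one starting conformer.

Now the geometry. The ring shows C2-C4 at 1.39 Å at the path's start and C4-C1 at 1.39 Å at the reactant end. Next stand C2-C4 at 1.42 Å in the transition state and C4-C1 at 1.41 Å at the saddle point. Then come C2-C4 at 1.51 Å at the end of the path and C4-C1 at 1.50 Å at the path's product end. The new bond has C4-C9 at 1.54 Å at the product end of the path, beside C4-C9 of length 2.19 Å in the transition state. The forecast of 2.29 Å for C4-C9 ended up 0.10 Å too long. The potential was fitted to ωB97M-V/def2-TZVPD. The energy of the separated reactants was raised by four tenths of a kcal/mol, a shift fitted to DFT on steps of this kind.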